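Student: How does the ring close when `[O-:4][N+:7]#[C:8]c1ccccc1F` meets `[CH2:6]=[C:5](Cl)C=O`, and where along the way does the energy peak?

Start with the bonds, named by their labels. Two new bonds have to be made: C8-C5 forms, and O4-C6 forms. No bond is broken outright. Within the two molecules, C8-N7 drops to a double bond and C5-C6 drops to a single bond. With labels the reactants read `Fc1ccccc1[C:8]#[N+:7][O-:4]` and `O=C[C:5](Cl)=[CH2:6]`, and the product is `O=C[C@:5]1(Cl)[C:8](c2ccccc2F)=[N:7][O:4][CH2:6]1`.

Now read the atoms. C8 carries the fluorophenyl group and is joined to N7, which bears a formal positive charge; O4 sits at the end of that chain with a formal negative charge. In the other molecule C5 carries both the chlorine and the aldehyde group, while C6 is a plain methylene end. Joining C8 to C5 and O4 to C6 links the three-atom chain to the two alkene carbons, so the product holds a ring of five atoms, and the formal charges are gone from the drawing. In the transition state the reacting atoms likewise form a ring of five atoms, with the aldehyde carbonyl group and the C5-C6 double bond in the arrangement called s-trans.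

Three questions are open. Does the path pass through an intermediate? Where on it does the transition state lie? How high is the climb?

Two conventions come before any value. For the bonds, the bond orders are of Wiberg's kind, in the IAO basis. For the energies, energies are given in electronic energy at B3LYP-D3(BJ)/def2-SVP in the gas phase, unless something else is named, and a barrier is counted from the complex of the two partners.

On the question of an intermediate, the path runs in one stage.

Now walk along it from the reactant end, and watch two things: the distances between the carbon pair and the oxygen-carbon pair, and the energy. In the calculation, at 26% of the stretch of the path in which the bonds change the electronic energy at B3LYP-D3(BJ)/def2-SVP in the gas phase is 13.1 kcal/mol above the complex of the two partners, with C8-C5 at 2.42 Å (bond order 0.13), O4-C6 at 2.18 Å (0.21).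

Where is the top? According to the computed path, the transition state lies at 41% of the stretch of the path in which the bonds change, and judged by how far the bond changes have come, the transition state is early.

How far along does each new bond pass the middle of its own change? For the carbon-carbon contact, C8-C5 reaches half of its change at 60% of the stretch of the path in which the bonds change; for the other, O4-C6 reaches half of its change at 50% of that stretch.

How high is the top itself? The optimised saddle point corresponds to a barrier of 15.3 kcal/mol in electronic energy above the complex of the two partners at B3LYP-D3(BJ)/def2-SVP in the gas phase. A second energy on the same geometry yields a barrier of 16.6 kcal/mol in electronic energy above the complex of the two partners at ωB97M-V/def2-TZVP//B3LYP-D3(BJ)/def2-SVP in the gas phase.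

Finally, look at the product end, where the same two distances tell what the ring has become. There, at 99% of the stretch of the path in which the bonds change the electronic energy at B3LYP-D3(BJ)/def2-SVP in the gas phase is 20.5 kcal/mol below the complex of the two partners, with C8-C5 at 1.60 Å (bond order 0.90), O4-C6 at 1.48 Å (0.91).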